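`CC[N:5]=[N+:8]=[N-:6].COC(=O)OC[C:3]#[CH:7]>>CC[n:5]1[n:8][n:6][c:3](COC(=O)OC)[cH:7]1`

`COC[N:5]=[N+:8]=[N-:6].COC(=O)OC[C:3]#[CH:7]>>COC[n:5]1[n:8][n:6][c:3](COC(=O)OC)[cH:7]1`

Taken from left to right as drawn, the one reaction is a 1,3-dipolar cycloaddition of an azide to an alkyne and so is the other.

The ethyl member and the methoxymethyl member share one alkyne on the left-hand side: C7 bears a hydrogen, and C3 bears a methylene group attached to the oxygen of a methyl carbonate. Beside it stands an azide, a chain of the three nitrogens N5, N8 and N6, with N8 in the middle carrying a formal positive charge and N6 at the free end a formal negative one. The right-hand side of each reaction is a single molecule, in which N5, N8, N6, C3 and C7 make up a five-membered ring of three nitrogens and two carbons. This ring has two bonds that the left-hand side lacks, N5-C7 and N6-C3, and no pair of atoms bonded on the left is parted on the right. C7-C3, a triple bond on the left, and N5-N8 and N8-N6, double bonds on the left, are ring bonds on the right.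

The one group that is changed stands on N5. On each side it is attached directly to an atom whose bonds change: the end nitrogen of the azide on the left, a ring nitrogen on the right. A methylene carbon is bonded to N5 in both members; the next atom is the methyl carbon in the ethyl member, and in the methoxymethyl member an oxygen that bears the methyl.

Reaction energies are ranked with their signs, the more negative being the lower, and not ranked at 1.0 kcal/mol or less apart; neither the kind of energy nor the medium changes: each number is an electronic reaction energy in the gas phase; a reaction energy is, for both members, the difference between the separate, relaxed molecules of the two sides, left-hand side subtracted from right-hand side; reactants and products keep the structures optimised at B3LYP-D3(BJ)/def2-SVP, at whichever level their energy is computed.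

The ethyl member has a reaction energy of -76.4 kcal/mol at M06-2X/def2-TZVP, the methoxymethyl member one of -75.1 kcal/mol; the two differ by 1.3 kcal/mol, with the ethyl member the lower.

The reaction energies at ωB97M-V/def2-TZVP are -79.7 kcal/mol (the ethyl member) and -78.5 kcal/mol (the methoxymethyl member): a difference of 1.2 kcal/mol, and the ethyl member lies lower.

The difference, the methoxymethyl member's reaction energy less the ethyl member's, is what a formal exchange would cost or give: the methoxymethyl member's reaction forwards together with the ethyl member's backwards.

The step from M06-2X/def2-TZVP to ωB97M-V/def2-TZVP changes the reaction energy of the ethyl member by -3.3 kcal/mol and that of the methoxymethyl member by -3.4 kcal/mol; the difference reads +1.3 kcal/mol at M06-2X/def2-TZVP and +1.2 kcal/mol at ωB97M-V/def2-TZVP and so changes by 0.1 kcal/mol.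

For this class the count runs over 420 pairs, which draw on 327 reactions: a pair's difference changes by a median of 0.2 kcal/mol, against 3.4 kcal/mol for a reaction energy alone, both as sizes; in eight pairs out of ten the change is 0.4 kcal/mol or less; ranking is possible at M06-2X/def2-TZVP for 291 pairs: at ωB97M-V/def2-TZVP the ranking comes out the same in 268, opposite in none, too close to call in 23; this pair was itself counted.

If a further pair from the class is to be judged, take the difference as it stands at M06-2X/def2-TZVP and use that value at ωB97M-V/def2-TZVP: eight pairs out of ten stay within 0.4 kcal/mol; in 268 of the 291 ranked pairs the lower member stays the same; one reaction energy alone shifts by 3.4 kcal/mol in the median, at least double the 0.2 kcal/mol of a difference; the accuracy of either level is not what these counts test.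

Held against that rule, this pair's difference changes by 0.1 kcal/mol, within the rule's 0.4 kcal/mol; the ranking is the same both times: the ethyl member lies lower at M06-2X/def2-TZVP and at ωB97M-V/def2-TZVP.

How often such an estimate holds was counted on some computed cases of the class; for further cases it may hold less often.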